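`Nc1cc([NH2:1])[nH:5]c1`

The bond to be made is N1-H5 and the bond to be broken is N5-H5, in the reaction `Nc1cc([NH2:1])[nH:5]c1>>Nc1c[c-]([NH3+:1])[n:5]c1`. The class of this step gathers steps that start from one molecule, drawn from two public data sets and recomputed alike, in each of which, as here, a hydrogen-nitrogen bond forms and a hydrogen-nitrogen bond breaks. Of a structure only the changing bonds, and which of them have an atom in common, decide on membership; 10 non-hydrogen atoms is the largest member's size. The reactant is a neutral pyrrole: a five-membered ring of four carbons and one nitrogen, with an amino group on each of two ring carbons. N5 is the ring nitrogen and carries H5. N1 is the nitrogen of one amino group and carries two hydrogens of its own. The ring carbon that bears N1 is bonded directly to N5, so N1 and N5 are neighbours of one carbon atom. The second amino group stands on a ring carbon separated from that carbon by one ring carbon bearing hydrogen. The hydrogen H5 passes from N5 to N1 within the one molecule: N5-H5 breaks and N1-H5 forms in the same step. In the product N1 bears three hydrogens and a formal positive charge, N5 bears no hydrogen, and the ring carbon joined to both bears a formal negative charge. Electronic energies in the gas phase, barriers from the minimum at the reactant end of the path; both levels on geometries from B3LYP-D3(BJ)/def2-SVP. This step's barrier reads 51.8 kcal/mol at B3LYP/def2-SVP and 52.0 kcal/mol at B3LYP-D3(BJ)/def2-SVP, a move by +0.2 kcal/mol. Among the 75 steps of its class computed alike the median move is +0.1 kcal/mol; between -0.2 kcal/mol and +0.4 kcal/mol lie eight of ten: this step lies inside that span. The class's median move is small, +0.1 kcal/mol, so it is the allowance that counts; the barrier at B3LYP-D3(BJ)/def2-SVP of a next step computed alike is estimated by its barrier at B3LYP/def2-SVP with the class's median added, give or take 0.3 kcal/mol: it held in eight of ten or more of these steps. With nothing added this step's barriers at B3LYP/def2-SVP and at B3LYP-D3(BJ)/def2-SVP lie 0.2 kcal/mol apart; adding the median gives 51.9 kcal/mol and leaves 0.1 kcal/mol: within the allowance. This step belongs to the 75 steps counted.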